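On the left of `C/[N:1]=[C:8](\C)[O:4][c:9]1ccc(C2CC2)cc1>>C[N:1]([C:8](C)=[O:4])[c:9]1ccc(C2CC2)cc1`, N1 carries a methyl group and stands double-bonded to C8; C8 carries a second methyl group and O4; and O4 links C8 to C9, a carbon of a benzene ring whose opposite carbon bears a cyclopropyl group. On the right, the ring sits on N1, which keeps its methyl group, and C8 keeps its own methyl group and is double-bonded to O4. So the aryl carbon C9 passes from oxygen to nitrogen: C9-N1 forms and C9-O4 breaks. In the same step O4-C8 rises to a double bond and C8-N1 drops to a single bond.

The step drawn here, read from left to right, is a Chapman rearrangement.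

The saddle point of this step and the minima on both sides were optimised at B3LYP-D3(BJ)/def2-SVP, and every other level discussed here is a single point on those geometries. Two matters are open. How high does the saddle point stand above the reactant, and what is the energy balance between the two sides? And how far does each figure differ from level to level?

Energies are given in electronic energy at B3LYP-D3(BJ)/def2-SVP in the gas phase, unless something else is named, and a barrier is counted from the reactant at its lowest located minimum. For the passage of C9 from O4 to N1, the calculation gives a barrier in electronic energy above the reactant at its lowest located minimum at B3LYP-D3(BJ)/def2-SVP in the gas phase that comes to 41.7 kcal/mol. The energy balance of the step is a -19.1 kcal/mol reaction energy in electronic energy between the separate, relaxed molecules of the two sides at B3LYP-D3(BJ)/def2-SVP in the gas phase.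

The basis set comes next. B3LYP-D3(BJ)/def2-TZVP keeps the functional of the geometry's level and changes the basis set. Its single points give a barrier in electronic energy above the reactant at its lowest located minimum at B3LYP-D3(BJ)/def2-TZVP//B3LYP-D3(BJ)/def2-SVP in the gas phase that comes to 41.4 kcal/mol. The balance of the step stands as a -17.9 kcal/mol reaction energy in electronic energy between the separate, relaxed molecules of the two sides at B3LYP-D3(BJ)/def2-TZVP//B3LYP-D3(BJ)/def2-SVP in the gas phase. Set against B3LYP-D3(BJ)/def2-SVP, B3LYP-D3(BJ)/def2-TZVP//B3LYP-D3(BJ)/def2-SVP moves the barrier, counted from the reactant at its lowest located minimum, by 0.3 kcal/mol, which counts as about the same, both in electronic energy in the gas phase.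

A second functional enters with PBE0-D3(BJ)/def2-SVP, which has the basis set of the geometry's level. Its single points yield a barrier in electronic energy above the reactant at its lowest located minimum at PBE0-D3(BJ)/def2-SVP//B3LYP-D3(BJ)/def2-SVP in the gas phase that comes to 40.3 kcal/mol. For the two sides the calculation has a -20.1 kcal/mol reaction energy in electronic energy between the separate, relaxed molecules of the two sides at PBE0-D3(BJ)/def2-SVP//B3LYP-D3(BJ)/def2-SVP in the gas phase. Set against B3LYP-D3(BJ)/def2-SVP, PBE0-D3(BJ)/def2-SVP//B3LYP-D3(BJ)/def2-SVP lowers the barrier, counted from the reactant at its lowest located minimum, by 1.4 kcal/mol, both in electronic energy in the gas phase.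

The companion of that level is PBE0-D3(BJ)/def2-TZVP, with the second basis set. Its result for the saddle point is a barrier in electronic energy above the reactant at its lowest located minimum at PBE0-D3(BJ)/def2-TZVP//B3LYP-D3(BJ)/def2-SVP in the gas phase that comes to 40.0 kcal/mol. The balance of the step appears as a -18.7 kcal/mol reaction energy in electronic energy between the separate, relaxed molecules of the two sides at PBE0-D3(BJ)/def2-TZVP//B3LYP-D3(BJ)/def2-SVP in the gas phase. Set against B3LYP-D3(BJ)/def2-SVP, PBE0-D3(BJ)/def2-TZVP//B3LYP-D3(BJ)/def2-SVP lowers the barrier, counted from the reactant at its lowest located minimum, by 1.7 kcal/mol, both in electronic energy in the gas phase.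

Two further functionals remain, both with that second basis set. The first is M06-2X/def2-TZVP. Its single points give a barrier in electronic energy above the reactant at its lowest located minimum at M06-2X/def2-TZVP//B3LYP-D3(BJ)/def2-SVP in the gas phase that comes to 45.3 kcal/mol. The two sides stand at a -17.5 kcal/mol reaction energy in electronic energy between the separate, relaxed molecules of the two sides at M06-2X/def2-TZVP//B3LYP-D3(BJ)/def2-SVP in the gas phase. Set against B3LYP-D3(BJ)/def2-SVP, M06-2X/def2-TZVP//B3LYP-D3(BJ)/def2-SVP raises the barrier, counted from the reactant at its lowest located minimum, by 3.6 kcal/mol, both in electronic energy in the gas phase.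

The other is ωB97M-V/def2-TZVP. For the saddle point the calculation yields a barrier in electronic energy above the reactant at its lowest located minimum at ωB97M-V/def2-TZVP//B3LYP-D3(BJ)/def2-SVP in the gas phase that comes to 42.2 kcal/mol. The balance of the step is a -17.9 kcal/mol reaction energy in electronic energy between the separate, relaxed molecules of the two sides at ωB97M-V/def2-TZVP//B3LYP-D3(BJ)/def2-SVP in the gas phase. Set against B3LYP-D3(BJ)/def2-SVP, ωB97M-V/def2-TZVP//B3LYP-D3(BJ)/def2-SVP moves the barrier, counted from the reactant at its lowest located minimum, by 0.6 kcal/mol, which counts as about the same, both in electronic energy in the gas phase.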